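`N#C[C:3]#[N+:8][O-:7].CC(=O)/[CH:6]=[CH:1]/Cl>>CC(=O)[C@H:6]1[O:7][N:8]=[C:3](C#N)[C@@H:1]1Cl`

`N#C[C:3]#[N+:8][O-:7].CC(=O)/[CH:6]=[CH:1]/C(F)(F)F>>CC(=O)[C@H:6]1[O:7][N:8]=[C:3](C#N)[C@@H:1]1C(F)(F)F`

The pair shown is made of two reactions of a single class: from left to right as drawn, a 1,3-dipolar cycloaddition of a nitrile oxide to an alkene each time.

The single change between the chloro member and the trifluoromethyl member is the group on C1: a chlorine atom in the chloro member, a trifluoromethyl group, bound through its carbon, in the trifluoromethyl member. Left-hand side of each: two separate molecules. One is the nitrile oxide, the same in both members, with the chain C3, N8, O7 and a cyano group on C3; N8 carries a formal plus charge, O7 a formal minus charge. The other is the alkene, with the double bond C1-C6, an acetyl group on C6 and the changed group on C1. Right-hand side of each: one molecule, a five-membered ring running C1, C3, N8, O7, C6. New on the right are two bonds, C3-C1 and O7-C6. No pair of atoms loses its connection entirely: C1-C6 drops to a single bond, C3-N8 goes from triple as drawn to double, and both formal charges are gone. Note for later: the changed group sits directly on an atom whose bonds change. It is on C1 on the left, at one end of the double bond, and on C1 on the right, where C1 is a ring carbon bonded to C3 and C6.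

The same structures, those optimised in the gas phase, are used in both media; right-hand side less left-hand side, taken between the separate, relaxed molecules of the two sides: that is either member's reaction energy; what is compared throughout is the electronic reaction energy at B3LYP-D3(BJ)/def2-SVP; lower means more negative or less positive, and a lower member is named only where the two differ by more than 1.0 kcal/mol.

In the gas phase, -37.7 kcal/mol is computed as the reaction energy of the chloro member, -41.0 kcal/mol as that of the trifluoromethyl member: the trifluoromethyl member is lower in reaction energy by 3.3 kcal/mol.

Taken in a conductor-like polarizable continuum model of toluene, the reaction energy is -38.2 kcal/mol in the chloro member's case and -41.3 kcal/mol in the trifluoromethyl member's: the trifluoromethyl member is lower in reaction energy by 3.1 kcal/mol.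

The trifluoromethyl member's reaction energy less the chloro member's equals the energy of an exchange on paper, in which the trifluoromethyl member's reaction runs forwards and the chloro member's backwards.

The chloro member's reaction energy shifts by -0.5 kcal/mol between the gas phase and the conductor-like model of toluene; the trifluoromethyl member's shifts by -0.3 kcal/mol; that takes the difference from -3.3 kcal/mol to -3.1 kcal/mol: a change of 0.2 kcal/mol.

For 865 pairs from 961 reactions of the class, the median shift of a reaction energy is 0.4 kcal/mol in size, the median change of a difference 0.3 kcal/mol; eight in ten differences change by 0.7 kcal/mol or less; a lower member can be named in the gas phase in 624 pairs: in the conductor-like model of toluene the same member is lower in 589, the other in none, and the call is too close in 35; this pair is part of that count.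

For a pair of the class that was not counted, carry the difference in the gas phase over unchanged; eight times out of ten the difference in the conductor-like model of toluene lies within 0.7 kcal/mol of that; of the 624 ranked pairs the ranking survives in 589; the 0.3 kcal/mol of a difference compares with 0.4 kcal/mol for a reaction energy on its own: larger, though not double; what is measured is the change of medium, not the error of the continuum model.

Carried over unchanged, this pair's difference would be off by 0.2 kcal/mol, within the 0.7 kcal/mol allowed; the trifluoromethyl member stays the lower member, in the gas phase and in the conductor-like model of toluene.

How often such an estimate holds was counted on some computed cases of the class; for further cases it may hold less often.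

With the geometries unchanged, a better level, ωB97M-V/def2-TZVP, gives gas-phase reaction energies of -48.0 kcal/mol for the chloro member and -50.4 kcal/mol for the trifluoromethyl member.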